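Notes to self on this pair.

`O=[C:2]=[CH:3]Cl.Fc1ccc([CH:1]=[O:6])cc1>>O=[C:2]1[C@@H:3](Cl)[C@@H:1](c2ccc(F)cc2)[O:6]1`

`O=[C:2]=[CH:3]Cl.c1csc([CH:1]=[O:6])c1>>O=[C:2]1[C@H:3](Cl)[C@H:1](c2cccs2)[O:6]1`

The two reactions shown share their class: either one, taken from left to right as drawn, is a [2+2] cycloaddition of a ketene with a carbonyl compound to a beta-lactone.

One swap separates the two structures: where the 4-fluorophenyl member has a 4-fluorophenyl group, the 2-thienyl member has a 2-thienyl group. Left-hand side, both members: two separate molecules, chloroketene and an aldehyde. In chloroketene, C2 is the central carbon, double-bonded to its oxygen and to C3, and C3 carries the chlorine and a hydrogen. In the aldehyde, C1 is the carbonyl carbon and O6 its oxygen. Right-hand side, both members: one molecule, with a four-membered lactone ring. Walking round that ring gives C2, C3, C1, O6 and back to C2. New on the right are C3-C1 and C2-O6, two bonds that the left-hand side lacks. Gone are two double bonds: C3-C2 drops to a single bond, and C1-O6 drops to a single bond. The swapped group sits directly on C1, an atom whose bonds change: on the aldehyde carbon on the left, on the lactone-ring carbon between C3 and O6 on the right. In the 4-fluorophenyl member the fluorine stands opposite the aryl carbon bonded to C1. In the 2-thienyl member the sulfur is next to the carbon bonded to C1.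

Only the level changes; the reaction energies stay electronic and in the gas phase; right-hand side less left-hand side, taken between the separate, relaxed molecules of the two sides: that is either member's reaction energy; the same structures, those optimised at B3LYP-D3(BJ)/def2-SVP, are used at both levels; a difference of 1.0 kcal/mol or less is too close to call; above that, the lower reaction energy is the more negative or less positive one.

At B3LYP-D3(BJ)/def2-SVP the reaction energy of the 4-fluorophenyl member is -32.1 kcal/mol and that of the 2-thienyl member -30.8 kcal/mol, so that the 4-fluorophenyl member lies 1.3 kcal/mol lower.

The 4-fluorophenyl member has a reaction energy of -33.6 kcal/mol at ωB97M-V/def2-TZVP, the 2-thienyl member one of -32.5 kcal/mol; the difference comes to 1.1 kcal/mol, and the lower value belongs to the 4-fluorophenyl member.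

On paper, the 2-thienyl member's reaction forwards and the 4-fluorophenyl member's backwards add up to an exchange, whose energy is the 2-thienyl member's reaction energy less the 4-fluorophenyl member's.

The step from B3LYP-D3(BJ)/def2-SVP to ωB97M-V/def2-TZVP changes the reaction energy of the 4-fluorophenyl member by -1.5 kcal/mol and that of the 2-thienyl member by -1.7 kcal/mol; with its sign, the difference is +1.3 kcal/mol before and +1.1 kcal/mol after the change, 0.2 kcal/mol apart.

For this class the count runs over 461 pairs, which draw on 357 reactions: the median shift of a reaction energy is 0.8 kcal/mol in size, the median change of a difference 0.4 kcal/mol; eight in ten differences change by 0.9 kcal/mol or less; a lower member is named at B3LYP-D3(BJ)/def2-SVP in 393 pairs; at ωB97M-V/def2-TZVP that member stays lower in 382, gives way in none, and the call is too close in 11; that count includes this pair.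

On a further pair from this class, take the difference at ωB97M-V/def2-TZVP to be its value at B3LYP-D3(BJ)/def2-SVP: within 0.9 kcal/mol of that value eight times out of ten; the ranking is kept in 382 of 393 ranked pairs; single reaction energies are shifted at least twice as much, 0.8 kcal/mol against 0.4 kcal/mol in the median; agreement between the two settings is counted; the accuracy of either level is a separate matter.

In this pair the difference changes by 0.2 kcal/mol, within the rule's 0.9 kcal/mol; the ranking is the same both times: the 4-fluorophenyl member lies lower at B3LYP-D3(BJ)/def2-SVP and at ωB97M-V/def2-TZVP.

How often such an estimate holds was counted on some computed cases of the class; for further cases it may hold less often.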